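`C[N:1]1[C:6](=O)C[CH:3]=[C:9]1N`

I start with the ring in which the bonds change. At the saddle point the reacting atoms N1, C6, C3 and C9 form a ring of four atoms. That is where I keep my eyes.

Now the reactant, `C[N:1]1[C:6](=O)C[CH:3]=[C:9]1N`. N1 carries a methyl group. N1 is bonded to the carbonyl carbon C6 and to C9. C9 carries the amino group and is drawn with a double bond to C3. A methylene group links C3 to C6.

Now the product, `C/[N:1]=[C:9](\N)[CH:3]1C[C:6]1=O`. Here C3, the methylene carbon and C6 make a ring of three carbons, and C6 keeps its carbonyl oxygen. N1 has left C6 and is drawn with a double bond to C9.

So I can write down the changes. C6-C3 forms. N1-C6 breaks. N1-C9 rises to a double bond. C9-C3 drops to a single bond. Two bonds as drawn, two changes of order, all in the same step. I commit to that and move on.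

Next I need energies, and a convention for them. Throughout, the level is B3LYP-D3(BJ)/def2-SVP in the gas phase and the energies are given in electronic energy, unless something else is named; a barrier is counted from the minimum at the reactant end of the path.

What is open? How high is the barrier at the geometry's own level? What do the other levels give, as single points on the same optimised structures? How much does the number move from one level to the next?

I take the barrier. The calculation gives the answer level by level: with the saddle point and the minima on both sides kept as optimised at B3LYP-D3(BJ)/def2-SVP, the barrier in electronic energy above the minimum at the reactant end of the path in the gas phase comes to 65.2 kcal/mol at B3LYP/def2-SVP, 66.6 kcal/mol at M06-2X/def2-TZVP, 66.2 kcal/mol at ωB97M-V/def2-TZVP and 65.7 kcal/mol at B3LYP-D3(BJ)/def2-SVP.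

Then the reaction energies, in the same order of levels. For the functional that lacks the dispersion term the calculation gives a reaction energy of 45.1 kcal/mol in electronic energy between the minima at the two ends of the path at B3LYP/def2-SVP//B3LYP-D3(BJ)/def2-SVP in the gas phase. With the geometry's own level it gives a reaction energy of 46.2 kcal/mol in electronic energy between the minima at the two ends of the path at B3LYP-D3(BJ)/def2-SVP in the gas phase. The next functional gives a reaction energy of 43.5 kcal/mol in electronic energy between the minima at the two ends of the path at M06-2X/def2-TZVP//B3LYP-D3(BJ)/def2-SVP in the gas phase. The remaining one gives a reaction energy of 44.4 kcal/mol in electronic energy between the minima at the two ends of the path at ωB97M-V/def2-TZVP//B3LYP-D3(BJ)/def2-SVP in the gas phase.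

Now the shifts of the barrier. I begin with the dispersion term: at B3LYP-D3(BJ)/def2-SVP, in electronic energy, the D3(BJ) dispersion term moves the barrier, counted from the minimum at the reactant end of the path, by 0.5 kcal/mol, which counts as about the same. Then the change of functional and basis set: going from B3LYP-D3(BJ)/def2-SVP to M06-2X/def2-TZVP//B3LYP-D3(BJ)/def2-SVP, in electronic energy in the gas phase, moves the barrier, counted from the minimum at the reactant end of the path, by 0.9 kcal/mol, which counts as about the same. One level is left, and going from B3LYP-D3(BJ)/def2-SVP to ωB97M-V/def2-TZVP//B3LYP-D3(BJ)/def2-SVP, in electronic energy in the gas phase, moves the barrier, counted from the minimum at the reactant end of the path, by 0.4 kcal/mol, which counts as about the same.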